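As drawn, the reacting atoms sit on one substituent of a para-disubstituted benzene ring: `CC(=O)N(C)c1cc[c:4]([N+:2]#[C-:5])cc1>>CC(=O)N(C)c1cc[c:4]([C:5]#[N:2])cc1`. As drawn, from left to right, this step is a rearrangement of an isocyanide to a nitrile. In the reactant `[C-:5]#[N+:2][c:4]1ccc(N(C)C(C)=O)cc1`, C4 is a ring carbon with three bonded neighbours: two ring carbons, each carrying one hydrogen, and N2. C4 carries no hydrogen of its own. N2 is the inner atom of the isocyano group; it is joined to C4 by a single bond and to C5 by a triple bond, and it bears a formal positive charge. C5 is the terminal atom of that group. Its one neighbour is N2, it holds no hydrogen, and it bears a formal negative charge, so the two charges cancel and the molecule is neutral overall. The ring is six-membered and all carbon, and four of its atoms carry hydrogen. The ring carbon para to C4 carries the second substituent, an amide nitrogen. That nitrogen has three carbon neighbours: the ring carbon, a methyl carbon and the carbonyl carbon of an acetyl group. None of the bonds of this amide group changes between the two structures, and the ring keeps its six atoms. At the reacting atoms, one bond breaks and one forms: C4-N2 breaks, and C4-C5 forms. The carbon-nitrogen triple bond is drawn on both sides. In the product `CC(=O)N(C)c1cc[c:4]([C:5]#[N:2])cc1`, C4 bears C5 in place of N2, and N2 is the terminal atom of a cyano group, with neither C5 nor N2 bearing a formal charge. Both barriers count from the reactant at its lowest located minimum, at B3LYP-D3(BJ)/def2-SVP, with geometries and harmonic frequencies of that level, as an ideal gas at 298.15 K and 1 atm; in this class one molecule passes through the saddle point. The Gibbs free energy of activation is the electronic barrier plus the changes in zero-point energy and thermal enthalpy, plus the entropy term, which is minus the temperature times the change in entropy. This reaction's barrier: 41.8 kcal/mol in electronic energy, 40.8 kcal/mol in free energy; the correction is -1.0 kcal/mol. 192 reactions of the class are counted: their median correction is -1.5 kcal/mol, and four of five run from -1.9 kcal/mol to -1.3 kcal/mol; here it lies over that range. What to try on a further reaction of the class: take off 1.5 kcal/mol, allow a margin of 0.4 kcal/mol; at least four cases in five stayed inside that. Here: 41.8 kcal/mol less 1.5 kcal/mol leaves 40.3 kcal/mol, against 40.8 kcal/mol computed: 0.5 kcal/mol apart, outside the margin.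

How often such an estimate holds was counted on some computed cases of the class; for further cases it may hold less often.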